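`[cH:3]1c(OC)c(c(c[c:10]1-[c:2]1nn[n:1][n:4]1-[c:5]1[c:7]([O:6]C)cc(c[cH:8]1)-c1nc2ccc(F)cc2s1)OC)OC`

I start at the end with three methoxy groups on a benzene ring. I follow that ring to C10. C10 is bonded to C2, and C2 sits in a tetrazole, a five-membered ring with four nitrogens. I go round that ring from C2 to N4. N4 is bonded to C5, which belongs to a second benzene ring. At its far side, that ring carries a benzothiazole with a fluorine on its benzene part. I stop at N4-C5, my moving part. What happens here is the passage of two joined aromatic rings through one plane. Next to the axis, C7 bears a methoxy group, C8 bears a hydrogen, C2 bears an aryl ring and N1 is bare. I need shapes and energies for this. Both geometries and energies stem from a neural network potential, OrbMol v2.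

The drawing leaves several things open. Which edge meets which at the crossing? How far do the two rings turn? Where are the tightest contacts? Does the bond N4-C5 change? Does the angle at N4 open? Does anything else turn? What does the passage cost?

I take the shape first, and I go through the questions in order. At the transition state C2 faces C8 and N1 faces C7. The twist of one ring against the other moves from about 80° through 0° at the transition state to about 80°. The torsion C2-N4-C5-C7 measures 180° at the transition state. At the transition state, where C2 meets C8, C10···H8 is down to 2.25 Å. On the edge where N1 faces C7, the closest contact at the transition state is N1···O6 at 2.57 Å. N4-C5 passes from 1.42 Å in the form it leaves to 1.43 Å at the saddle point and to 1.42 Å in the form it reaches. The angle C2-N4-C5 reads 131° at the saddle, against 131° in the form it leaves and 130° in the form it reaches. C2-C10 turns as well on the way.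

Now I turn to the energies. Barriers count from the starting minimum, as gas-phase electronic energy. The path crosses a saddle point 10.9 kcal/mol above the start. The path was traced from a single initial conformer. The end lies at 0.1 kcal/mol against the start, which counts as level. The potential approximates ωB97M-V in def2-TZVPD. I add one limit to my map. Only this passage was computed, not the one that brings C2 past C7.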